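As drawn in `FC(F)(F)[C:8]1=[C:4](c2ccccc2Cl)[C@@H:3]2CC[C@H:9]1[C:7]2=[O:6]>>[O+:6]#[C-:7].FC(F)(F)[C:8]1=[CH:9]CC[CH:3]=[C:4]1c1ccccc1Cl`, the carbonyl carbon C7 bears O6 and is bonded to two ring carbons, C3 and C9, each of which carries one hydrogen. Next to C3 stands C4, which bears a phenyl ring with a chlorine ortho to the point of attachment; next to C9 stands C8, which bears the trifluoromethyl group. C4 and C8 are joined by a double bond, and a chain of two methylene groups links C3 to C9. The reactant is a ketone in which C7 spans the ring that holds C3, C4, C8, C9 and the two methylene carbons. C3-C7 and C9-C7 break in this step, and C7 departs with O6 as carbon monoxide, a molecule of two atoms drawn with a triple bond, a positive formal charge on O6 and a negative one on C7. The second product is a cyclohexadiene, a ring of six carbon atoms. In it, C3-C4 and C8-C9 are new double bonds, C4-C8 drops to a single bond, and C3 and C9 each bear one hydrogen and have lost their bond to C7.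

The numbers of 53 reactions of our own computing, each, as drawn, a cheletropic loss of carbon monoxide from a cyclic ketone to a diene, stand together on a card (a summary in numbers, counted over reactions of one class) of this reaction's class; they all start from a norborn-2-en-7-one with hydrogen or a methoxy, methoxycarbonyl, methyl, phenyl or trifluoromethyl group on a double-bond carbon of the ring; in all they have 14 to 20 non-hydrogen atoms. From member to member of the card the group on the other double-bond carbon changes. All energies here are electronic, at ωB97M-V/def2-TZVP//B3LYP-D3(BJ)/def2-SVP in the gas phase, and a barrier is measured from the minimum at the reactant end of the path. The barriers on the card centre on a median of 37.9 kcal/mol and, for eight of ten, stay between 36.0 kcal/mol and 39.9 kcal/mol. As an estimate for a member left out, the median of the others has a mean absolute error of 1.2 kcal/mol; for 81% of the members it lies within two kcal/mol. Made without this reaction, the estimate is 37.9 kcal/mol. Computed for this reaction itself, the barrier is 37.5 kcal/mol. Among the card's barriers this one lies inside the span that holds eight of ten. The estimate is 0.4 kcal/mol too high; this miss is smaller than the card's mean error, 1.2 kcal/mol. The two breaking bonds go by length on the card: the shorter of each reaction with the shorter ones, the longer with the longer; at the saddle point, eight of ten of the card's reactions show the shorter breaking bond (C9-C7 here) at 2.03 Å to 2.10 Å; estimate 2.07 Å, calculation 2.09 Å; eight of ten of the card's reactions show the longer breaking bond (C3-C7 here) at 2.11 Å to 2.23 Å; estimate 2.14 Å, calculation 2.13 Å.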